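The bond between the rings is the part that moves, and your question was this: which of these molecules has the higher barrier to carrying that bond through? Start with compound P, `[NH:4]([c:8]1c(C)n[o:1][c:7]1-[c:3]1[c:5](ccc[c:9]1[CH3:2])[CH3:6])C(=O)NCc1ccc(OC2CCOCC2)nc1`, where C3-C7 joins a benzene ring to an isoxazole ring. Beside it stands compound Q, `[cH:15]1ccn[c:14]([CH3:13])[c:12]1-[c:10]1[s:11]c(n[c:16]1C)NCc1c(F)ccc2c1CCO2`, where C12-C10 joins a pyridine ring to a thiazole ring. Each shows the passage of two joined aromatic rings through a common plane. In both drawings the bond leaves a ring carbon flanked by ring carbons and arrives at a ring carbon flanked by a heteroatom on one side and a carbon on the other. What differs is that heteroatom, oxygen at O1 and sulfur at S11, along with the groups on the flanking carbons. The source of energies and geometries is a neural network potential named OrbMol v2. Now read those flanking atoms one by one. Around C3-C7 of compound P, C8 bears a nitrogen substituent, O1 is bare, C5 bears a methyl group and C9 bears a methyl group. That nitrogen opens a urea chain leading to a pyridine ring with an oxane ether, while the thiazole of compound Q carries an amine leading to a fluorinated dihydrobenzofuran. Around C12-C10 of compound Q, C15 bears a hydrogen, C14 bears a methyl group, S11 is bare and C16 bears a methyl group. Next, pair the atoms up, for these pairs name the contacts to watch. In the flat form of compound P C5 lines up with O1, and C9 with C8, while going through the plane brings C14 of compound Q past S11 and C15 past C16. Now walk compound P over the top. Barriers start from the starting minimum, in gas-phase electronic energy. The passage costs a barrier of 13.8 kcal/mol for compound P. A single starting conformer stands behind each barrier. End minus start of compound P comes to 0.1 kcal/mol, and the two count as level. The angle between the two ring planes of compound P goes from about 60° at the outset to 1° at the top and to about 65° at the finish. At the top the torsion C5-C3-C7-C8 of compound P comes to -178°. At the top, where C5 of compound P meets O1, H6···O1 is down to 2.35 Å, and at the top, where C9 of compound P meets C8, H2···H4 is down to 2.11 Å. C3-C7 of compound P goes from 1.47 Å at the outset to 1.49 Å at the top and to 1.47 Å at the finish. At the outset the angle C3-C7-O1 of compound P is 119°, at the top 113°, at the finish 119°. Take the same walk with the other molecule, whose path crosses a saddle point 7.0 kcal/mol above the start for compound Q. The end of compound Q lies at 0.1 kcal/mol against the start, which counts as level. One transition state was found per molecule, and others may exist. The twist about C12-C10 of compound Q moves from about 70° through 0° at the top to about 70°. The potential was built to copy ωB97M-V with def2-TZVPD. Where C14 of compound Q passes S11, H13···S11 closes to 2.64 Å at the top. Back to your question, then, with both climbs in front of you, and here is the answer. Compound P has the higher barrier, 6.8 kcal/mol above that of compound Q. Set the atoms side by side again: O1 and S11 are different atoms, and C8 and C16 carry different groups. These are different molecules, so a gap in barrier need not come from the axis alone.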